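`[RhH2+:3]<-1<-2(<-[CH2:5]=[CH:1]2Cn2ccc(c2)N2C(=O)O[C@@H](CNC)C2)(<-[OH]C)<-[P:2](C)(CC[P:6]1(C)C)C`

On both sides of this step Rh3 keeps its chelate through P2 and P6, its oxygen donor and its other hydride, and the arm on C1, a methylene carrying a pyrrole ring with a cyclic carbamate on a ring carbon, stays untouched. The step is drawn here: `[RhH2+:3]<-1<-2(<-[CH2:5]=[CH:1]2Cn2ccc(c2)N2C(=O)O[C@@H](CNC)C2)(<-[OH]C)<-[P:2](C)(CC[P:6]1(C)C)C>>[RhH+:3]<-1(<-[P:6](CC[P:2]1(C)C)(C)C)([C@H:1](Cn1ccc(N2C(=O)O[C@@H](CNC)C2)c1)[CH3:5])<-[OH]C`. As drawn, the step is an insertion of an alkene into one rhodium-hydrogen bond of a cationic dihydride. At the start Rh3 holds bis(dimethylphosphino)ethane and methanol, and at the start the alkene is already lined up with the bond from Rh3 to H3. The energies and structures were produced by OrbMol v2, which is a neural network potential. C5-H3 forms, and Rh3-H3 and Rh3-C5 pass into an agostic contact. In the end structure C1 holds a bond to Rh3, and C5 has become a methyl group.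

The forecaster, given a note on the starting form, the drawing and the kind of step and no number, reasoned that the cationic metal kept its hydrides hydridic beside an electrophilic, pre-aligned alkene, so that H3 needed little reorganisation to reach C5. It judged that the compact chelating diphosphine cost little in space and held the geometry, and that the spherical orbital of hydrogen could bond to metal and carbon at once. It therefore looked for a low barrier, spent mostly on tilting the alkene and slipping it toward C1. At the transition state it pictured a tight four-centre arrangement in which H3 had barely left the metal, with the distance to carbon still long. It weighed the new carbon-hydrogen and metal-alkyl bonds against the lost alkene hold and metal-hydride bond, and it counted on the new methyl group at C5 to give back a contact to the unsaturated cationic centre. It left the remote pyrrole and amine arms out of the bonding, allowing them at most some electrostatic help, and it settled on moderate exothermicity.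

The complex is a cation with one charge, computed without a counterion. OrbMol v2 aims to copy ωB97M-V/def2-TZVPD; a small network taught at that level on like steps corrected its electronic energies. Zero-point energy is left out of the electronic energies, and a hydrogen moves in this step. The zero is the starting minimum, in gas-phase electronic energy. The insertion needs a climb of 1.8 kcal/mol to the saddle point. The barrier belongs to one starting conformer. On the barrier the forecaster said 6.0 kcal/mol, which is 4.2 kcal/mol too high. The step ends 5.4 kcal/mol below its start, and the guess of -8.0 kcal/mol for the end minus the start turned out 2.6 kcal/mol too low.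

Rh3-H3 measures 1.61 Å at the saddle point, against 1.58 Å in the first minimum and 1.86 Å in the second minimum, and the guess for Rh3-H3 at the saddle, 1.68 Å, proved 0.07 Å too long. In the first minimum Rh3-C5 is 2.24 Å, at the transition state 2.23 Å, in the second minimum 2.32 Å. In the second minimum C5-H3 is 1.18 Å. Though it is not drawn, at the end H3 and C5 are still held by Rh3, an agostic contact. C1-C5 moves from 1.38 Å in the first minimum to 1.42 Å at the saddle and to 1.50 Å in the second minimum. Rh3-C1 moves from 2.16 Å in the transition state to 2.06 Å in the second minimum. Rh3-P2 runs from 2.39 Å through 2.35 Å in the transition structure to 2.24 Å, and Rh3-P6 is 2.27 Å in the first minimum, 2.30 Å in the transition state and 2.36 Å in the second minimum.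

No length is given for C5-H3 at the saddle, where the method is less certain. In one direction, forward or back, the barrier lies near the method's error. Forms with the ligands rearranged were not computed. This is a single step of the cycle, from a complex treated as already formed.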